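`Clc1ccc(/[CH:5]=[S+:4]/[O-:1])cc1.FC(F)(F)[C:9]#[CH:8]>>FC(F)(F)[C:9]1=[CH:8][O:1][S:4][C@@H:5]1c1ccc(Cl)cc1`

`Clc1ccc(/[CH:5]=[S+:4]/[O-:1])cc1.Cl[C:9]#[CH:8]>>Clc1ccc([C@H:5]2[S:4][O:1][CH:8]=[C:9]2Cl)cc1`

The pair shown is made of two reactions of a single class: from left to right as drawn, a 1,3-dipolar cycloaddition of a sulfine (a thiocarbonyl oxide) to an alkyne each time.

One swap separates the two drawings: the trifluoromethyl member has a trifluoromethyl group on C9 where the chloro member has a chlorine atom. Left-hand side, for both members: two molecules. One is the sulfine, with C5 double-bonded to S4, O1 singly bonded to S4, a formal plus charge on S4 and a formal minus charge on O1. C5 also carries a hydrogen and a para-chlorophenyl ring, whose chlorine is a separate atom from the varied one. The other molecule is a terminal alkyne: C8 and C9 joined by a triple bond, hydrogen on C8, the varied group on C9.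

Right-hand side, for both members: one neutral molecule, a five-membered ring running C5, S4, O1, C8, C9 and back to C5. Two bonds are new there: C5-C9 and O1-C8. No bond is cut outright. C5-S4 drops to a single bond, C9-C8 drops to a double bond, and the formal charges on S4 and O1 are gone.

Now the varied group. On the left it stands directly on C9, an alkyne carbon. On the right it stands on C9 as a ring carbon, double-bonded to C8 and carrying the new bond to C5. On both sides, then, it sits on an atom whose bonds change, and C8, the atom that takes the new bond to O1, is next to that atom.

Reaction energies are ranked with their signs, the more negative being the lower, and not ranked at 1.0 kcal/mol or less apart; the structures of reactants and products were optimised once, at B3LYP-D3(BJ)/def2-SVP, and both levels use them; what is compared throughout is the electronic reaction energy in the gas phase; one definition serves both members: right-hand side less left-hand side, taken between the separate, relaxed molecules of the two sides.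

At B3LYP-D3(BJ)/def2-SVP, -70.0 kcal/mol is computed as the reaction energy of the trifluoromethyl member, -66.4 kcal/mol as that of the chloro member, so that the trifluoromethyl member lies 3.6 kcal/mol lower.

The trifluoromethyl member's reaction energy at B3LYP-D3(BJ)/def2-TZVP amounts to -50.8 kcal/mol, the chloro member's to -48.9 kcal/mol: the trifluoromethyl member is lower in reaction energy by 1.9 kcal/mol.

The difference, the chloro member's reaction energy less the trifluoromethyl member's, is itself a reaction energy: that of a formal exchange, the chloro member's reaction run forwards and the trifluoromethyl member's run backwards.

Putting B3LYP-D3(BJ)/def2-TZVP in place of B3LYP-D3(BJ)/def2-SVP shifts the trifluoromethyl member's reaction energy by +19.2 kcal/mol and the chloro member's by +17.5 kcal/mol; that takes the difference from +3.6 kcal/mol to +1.9 kcal/mol: a change of 1.7 kcal/mol.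

The count for this class covers 566 pairs built from 461 reactions: one reaction energy shifts by 18.9 kcal/mol and a pair's difference by 0.6 kcal/mol (median sizes); in eight pairs out of ten the difference changes by 1.3 kcal/mol at most; for the 435 pairs that can be ranked at B3LYP-D3(BJ)/def2-SVP, the ranking at B3LYP-D3(BJ)/def2-TZVP is the same in 389, reversed in none and too close to call in 46; this pair is part of that count.

On a further pair from this class, take the difference at B3LYP-D3(BJ)/def2-TZVP to be its value at B3LYP-D3(BJ)/def2-SVP: within 1.3 kcal/mol of that value eight times out of ten; in 389 of the 435 ranked pairs the lower member stays the same; the 0.6 kcal/mol of a difference compares with 18.9 kcal/mol for a reaction energy on its own: at least double; whether either level is right in itself, these counts do not say.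

The rule, applied to this pair, misses by 1.7 kcal/mol, outside the 1.3 kcal/mol allowed; the trifluoromethyl member stays the lower member, at B3LYP-D3(BJ)/def2-SVP and at B3LYP-D3(BJ)/def2-TZVP.

How often such an estimate holds was counted on some computed cases of the class; for further cases it may hold less often.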